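Notes to self, the reaction as drawn: `Fc1c(F)c(F)c([C:1]#[N+:6][S-:4])c(F)c1F.C[C:8]#[C:9]CO>>C[c:8]1[s:4][n:6][c:1](-c2c(F)c(F)c(F)c(F)c2F)[c:9]1CO`.

Bonds to make: C1-C9 and S4-C8, two new bonds. Bonds to break: none as drawn. C1-N6 and C9-C8 both stay, each drawn as a triple bond on the left and as a ring bond on the right.

Who sits where, read off the drawing. C1 carries the pentafluorophenyl ring and sits at one end of the chain C1-N6-S4. N6 bears the positive formal charge and S4 the negative one. In the alkyne, C8 carries the methyl group and C9 the hydroxymethyl group. S4 ends up on C8 and C1 ends up on C9.

The product has a five-membered ring with sulfur and nitrogen side by side.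

As drawn, from left to right, this step is a 1,3-dipolar cycloaddition of a nitrile sulfide to an alkyne.

What's open: how high is the saddle point on the way to that ring? If I keep the structures and change the method of the energy, what number do I quote? What does a solvent model do to it? And where does the step end up?

Convention for everything below: energies are given in electronic energy at ωB97M-V/def2-TZVP//B3LYP-D3(BJ)/def2-SVP in the gas phase, unless something else is named, and a barrier is counted from the separated molecules.

This saddle point has a barrier in electronic energy above the separated molecules at ωB97M-V/def2-TZVP//B3LYP-D3(BJ)/def2-SVP in the gas phase that comes to 9.2 kcal/mol.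

Now I keep the structures and swap the energy method, since one saddle point can carry several numbers. Keeping the structures of the saddle point and of the minima on both sides as B3LYP-D3(BJ)/def2-SVP gave them, the barrier in electronic energy above the separated molecules in the gas phase is 5.0 kcal/mol at B3LYP-D3(BJ)/def2-SVP, 5.6 kcal/mol at B3LYP-D3(BJ)/6-31G(d), 8.3 kcal/mol at ωB97X-D/def2-SVP, 12.7 kcal/mol at ωB97X-D/def2-TZVP and 9.2 kcal/mol at ωB97M-V/def2-TZVP.

Each alternative also gets its own comparison with the method that made the geometries, and I want these three written out. For the first, going from B3LYP-D3(BJ)/def2-SVP to B3LYP-D3(BJ)/6-31G(d)//B3LYP-D3(BJ)/def2-SVP, in electronic energy in the gas phase, moves the barrier, counted from the separated molecules, by 0.6 kcal/mol, which counts as about the same. Next, going from B3LYP-D3(BJ)/def2-SVP to ωB97X-D/def2-SVP//B3LYP-D3(BJ)/def2-SVP, in electronic energy in the gas phase, raises the barrier, counted from the separated molecules, by 3.3 kcal/mol. For the third, going from B3LYP-D3(BJ)/def2-SVP to ωB97X-D/def2-TZVP//B3LYP-D3(BJ)/def2-SVP, in electronic energy in the gas phase, raises the barrier, counted from the separated molecules, by 7.7 kcal/mol.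

Solvent goes in last, with four shifts to keep apart. The first pair shares one solvent. Going from the gas phase to a conductor-like polarizable continuum model of toluene at B3LYP-D3(BJ)/def2-SVP, in electronic energy, raises the barrier, counted from the separated molecules, by 1.7 kcal/mol. With its other model, going from the gas phase to the SMD (solvation model based on density) continuum model of toluene at B3LYP-D3(BJ)/def2-SVP, in electronic energy, raises the barrier, counted from the separated molecules, by 3.2 kcal/mol.

The second pair shares another solvent. Going from the gas phase to a conductor-like polarizable continuum model of acetonitrile at B3LYP-D3(BJ)/def2-SVP, in electronic energy, raises the barrier, counted from the separated molecules, by 3.2 kcal/mol. With its other model, going from the gas phase to the SMD (solvation model based on density) continuum model of acetonitrile at B3LYP-D3(BJ)/def2-SVP, in electronic energy, raises the barrier, counted from the separated molecules, by 4.3 kcal/mol.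

Where does the step lead?

The step has a reaction energy of -78.3 kcal/mol in electronic energy between the minima at the two ends of the path at ωB97M-V/def2-TZVP//B3LYP-D3(BJ)/def2-SVP in the gas phase.

The calculation also has a reaction energy of -67.2 kcal/mol in electronic energy between the minima at the two ends of the path at B3LYP-D3(BJ)/def2-SVP in the gas phase.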